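Forecast first, then the numbers. On seeing the two molecules the forecaster thought of a thermal four-membered ring closure, and it reasoned that such closures should be costly unless a strong polarisation carries them. The reaction is `C[C:2](O)=[O:1].C/[CH:7]=[CH:5]/N>>C[C:2]1(O)[O:1][CH:7](C)[CH:5]1N`. As drawn, C2-C5 forms and O1-C7 forms, which closes an oxetane ring of four atoms, `C[CH:7]1[O:1][C:2](C)(O)[CH:5]1N`. For naming: partner A is `C/[CH:7]=[CH:5]/N`, which bears C5 and C7, and partner B is `C[C:2](=[O:1])O`, which bears O1 and C2.

The forecaster argued that the polarisation would be mismatched for this way of joining the ends. It reasoned that the amino group on C5 should make C7 the nucleophilic end of the alkene, and that C2 should be the electrophilic end of the acid. To the forecaster, a charge-separated route would have to put positive charge on C7 with only a methyl group to help, and it thought that negative charge on O1 next to the hydroxyl group would be uncomfortable. The forecaster concluded that both new bonds should be made in a roughly even way, and that the transition state should lie near the middle of the path. It expected the carbon-carbon contact to be the longer of the two, since the forecaster thought that carbon-carbon bond making should begin farther out. On the barrier the forecaster reasoned that the poor orbital match should push the value up, but it guessed somewhat under its own first instinct because the alkene would still carry plenty of electron density and the carbonyl group would still be polar.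

Now the optimised saddle point, where the reacting atoms make a ring of four. Start with the carbon-carbon contact: the structure has C2-C5 measuring 1.92 Å at the transition state, against C2-C5 measuring 1.57 Å at the product end of the path. The blind forecast of 2.10 Å for C2-C5 at the transition state is 0.18 Å longer than the calculated value. The carbon-oxygen contact comes next, and the same structure shows O1-C7 measuring 2.06 Å, with O1-C7 measuring 1.45 Å at the product end of the path. For this length, the blind forecast of 2.02 Å for O1-C7 at the transition state is 0.04 Å shorter than the calculated value and counts as a hit. The guess that the carbon-carbon contact would be the longer one does not hold: at the transition state it is the shorter.

How far along is the bonding? A note on definitions: bond orders are Wiberg bond orders in the IAO basis and charges are IAO charges, at B3LYP-D3(BJ)/def2-SVP. In these terms C2-C5 has made 51% of its change in bond order at the transition state, and O1-C7 has made 31% of its change in bond order. The bond making is less even than the forecaster expected, with C2-C5 ahead. Averaged, the two forming bonds have made 41% of their change in bond order on average. Concerning the place of the saddle point on the path: the blind forecast that the transition state would be central holds: this is a central transition state.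

Two side notes for later. The two former double bonds show a bond order of 1.22 for C5-C7 at the transition state and a bond order of 1.20 for C2-O1. On charge flow, partner A has given up 0.28 e of charge at the transition state. The vibration that carries the system over the top is a single imaginary frequency of 1016i cm-1.

Last, the energy. Convention for my notes: what follows is electronic energy at M06-2X/def2-TZVP on geometries from B3LYP-D3(BJ)/def2-SVP in the gas phase wherever nothing else is named, with each barrier counted from the separated molecules. Splitting the climb at the geometry level, the electronic distortion energy of partner B at B3LYP-D3(BJ)/def2-SVP in the gas phase, 29.1 kcal/mol, is larger than that of partner A, 15.3 kcal/mol. Between the bent fragments the calculation gives an electronic interaction energy of 19.1 kcal/mol between the two distorted partners at the transition state at B3LYP-D3(BJ)/def2-SVP in the gas phase. At that same geometry level the result is a barrier of 63.4 kcal/mol in electronic energy above the separated molecules at B3LYP-D3(BJ)/def2-SVP in the gas phase. The refined single point yields a barrier of 66.3 kcal/mol in electronic energy above the separated molecules at M06-2X/def2-TZVP//B3LYP-D3(BJ)/def2-SVP in the gas phase. As to the height, the blind forecast of 38.0 kcal/mol for the barrier in electronic energy above the separated molecules at M06-2X/def2-TZVP//B3LYP-D3(BJ)/def2-SVP in the gas phase lies 28.3 kcal/mol under the calculated value.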